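First the drawing. The reactant `C[CH:1]1[NH:6][C:7]1=[O:4]` is a three-membered ring. Its ring atoms are C1, C7 and N6. C1 bears a methyl group and one hydrogen. C7 bears the carbonyl oxygen O4 and nothing else outside the ring. N6 bears one hydrogen. I note the neighbours. The methyl group stands next to C7 by way of C1, and the carbonyl carbon is bonded to both other ring atoms. C1 and N6 are bonded to each other as well.

Now the other side of the arrow. I see carbon monoxide, `[C-]#[O+]`, and the imine `[H]/N=C\C`. With labels the whole step reads `C[CH:1]1[C:7](=[O:4])[NH:6]1>>[O+:4]#[C-:7].[H]/[N:6]=[CH:1]\C`. The imine keeps the methyl group on C1 and the hydrogen on N6. C7 leaves with O4. That settles what has to go. C1-C7 breaks. N6-C7 breaks. C1-N6 rises to a double bond. C7-O4 is drawn double in the ring and triple in carbon monoxide. I have four bonds to watch, and they all sit among the same four labelled atoms.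

I take up the forecaster's reasoning now, since it saw only these structures. The forecaster reasoned that opening the small ring would lower the barrier below that of an ordinary carbon-carbon cleavage. It also reasoned that the pi bond between C1 and N6 would develop only once both breaking bonds had stretched. That stretching should cost energy. The forecaster judged that these two effects would fix the height of the barrier.

The forecaster thought the two breaking bonds would differ. It reasoned that N6-C7 would be stiffer because of amide-like conjugation between the nitrogen lone pair and the carbonyl. It argued that C1-C7 would be a plain alkyl-acyl bond with a methyl group to stabilise C1. That bond was expected to lengthen first, and N6-C7 should follow. The forecaster pictured the carbonyl carbon pivoting away from C1. The forecaster assumed one pass through one transition state with no intermediate. It concluded that the transition state would lie centrally on the path.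

Now I follow the path itself. I fix my terms once. Unless something else is named, an energy here is an electronic energy at B3LYP-D3(BJ)/def2-SVP in the gas phase, and a barrier is counted from the minimum at the reactant end of the path. Bond orders are Wiberg bond orders in the IAO basis.

I begin with the two bonds to C7 and the energy that goes with them. 2% into the stretch of the path in which the bonds change, the electronic energy at B3LYP-D3(BJ)/def2-SVP in the gas phase stands at 11.8 kcal/mol above the minimum at the reactant end of the path; C1-C7 is 1.44 Å long (bond order 1.00), N6-C7 is 1.57 Å long (0.91).

I keep those lengths in mind and move on. Where is the top of the climb? The transition state lies at 36% of the stretch of the path in which the bonds change. The blind forecast that the transition state would be central does not hold: judged by how far the bond changes have come, the transition state is early.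

How high is that top? The climb comes out as a 38.0 kcal/mol barrier in electronic energy above the minimum at the reactant end of the path at B3LYP-D3(BJ)/def2-SVP in the gas phase. Beside it stands a 37.1 kcal/mol barrier in electronic energy above the minimum at the reactant end of the path at ωB97M-V/def2-TZVP//B3LYP-D3(BJ)/def2-SVP in the gas phase. For the height, the blind forecast of 28.0 kcal/mol for the barrier in electronic energy above the minimum at the reactant end of the path at B3LYP-D3(BJ)/def2-SVP in the gas phase lies 10.0 kcal/mol under the calculated value.

One question at a time. Do the two bonds change together or one after the other? At the transition state, N6-C7 is further along than C1-C7. I check each bond on its own. N6-C7 reaches half of its change at 31% of the stretch of the path in which the bonds change. C1-C7 reaches half of its change at 61% of that stretch. I commit to the sequence now: the blind forecast that C1-C7 would change before N6-C7 along the path does not hold: along the path N6-C7 changes before C1-C7. On the shape of the path, the forecast that the path would run in one stage holds: the path runs in one stage.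

Then I look beyond the top, at C1-C7 and N6-C7 once more. 51% into the stretch of the path in which the bonds change, the electronic energy at B3LYP-D3(BJ)/def2-SVP in the gas phase stands at 33.5 kcal/mol above the minimum at the reactant end of the path; C1-C7 is 1.66 Å long (bond order 0.68), N6-C7 is 2.24 Å long (0.43). The point at 51% of that stretch is not the path's end: its energy stands 40.4 kcal/mol above the minimum at the product end of the path. The calculation has a reaction energy in electronic energy between the minima at the two ends of the path at B3LYP-D3(BJ)/def2-SVP in the gas phase that comes to -6.9 kcal/mol.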